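Take two molecules and ask what they can do to each other. On one side you have the azide `CC[N:9]=[N+:7]=[N-:8]`, with the ethyl group on N9, N7 in the middle of the chain and N8 at its terminal position. On the other you have the alkene `COB(OC)/[CH:1]=[CH:4]/C`, and its two carbons differ: C1 carries the boron with its two methoxy groups, and C4 carries a methyl group. What can these two make? A ring of five atoms, built from the nitrogen chain and the two alkene carbons. Two new bonds form, one at each end of the chain. That leaves you one choice: which carbon goes to which nitrogen?

One way runs like this: `CC[N:9]=[N+:7]=[N-:8].COB(OC)/[CH:1]=[CH:4]/C>>CC[N:9]1[N:7]=[N:8][C@@H:1](B(OC)OC)[C@@H:4]1C`. Here N9-C4 and N8-C1 are the new bonds, with the methyl-bearing carbon bonded to the substituted nitrogen. The other way runs like this: `CC[N:9]=[N+:7]=[N-:8].COB(OC)/[CH:1]=[CH:4]/C>>CC[N:9]1[N:7]=[N:8][C@H:4](C)[C@H:1]1B(OC)OC`. Now the partners change places: N9-C1 and N8-C4 form, and the methyl-bearing carbon is bonded to the terminal nitrogen. Either way, N9-N7 drops to a single bond, and the carbon-carbon double bond drops to a single bond as well.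

So you have three questions. How long are the new bonds at each saddle point? How high is each barrier? And what do the two transition states share, and where do they part?

Start with the path that puts C4 on N9. Its optimised saddle point has N9-C4 at 2.06 Å and N8-C1 at 2.26 Å at the transition state of the methyl-bearing carbon at substituted nitrogen path. Now turn to the path that puts C1 on N9, where the calculation has N9-C1 at 2.17 Å and N8-C4 at 2.09 Å at the transition state of the methyl-bearing carbon at terminal nitrogen path. In both saddle points the reacting atoms form a ring of five atoms.

Before we go on, a word on the yardstick: bond orders are Wiberg bond orders in the IAO basis, at B3LYP-D3(BJ)/def2-SVP. Where do the two saddle points stand on the way to the ring? The transition state is early in both paths.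

Now for the energies, and a convention to hold on to: unless the sentence names something else, read every energy as electronic energy at ωB97M-V/def2-TZVP on geometries from B3LYP-D3(BJ)/def2-SVP in the gas phase and every barrier as measured from the separated molecules. How high does each path go? Going from the methyl-bearing carbon at terminal nitrogen path to the methyl-bearing carbon at substituted nitrogen path lowers the barrier in electronic energy above the separated molecules at ωB97M-V/def2-TZVP//B3LYP-D3(BJ)/def2-SVP in the gas phase by 4.7 kcal/mol, from 19.4 kcal/mol to 14.7 kcal/mol. That brings you to the verdict of the calculation: the methyl-bearing carbon at substituted nitrogen path is favoured over the methyl-bearing carbon at terminal nitrogen path, of the paths computed.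

What sets the two apart? Look first at the two rings that come out: they carry the same groups, with the methyl group and the boron group changing places. How do their energies compare? The reaction energy in electronic energy between the separate, relaxed molecules of the two sides at ωB97M-V/def2-TZVP//B3LYP-D3(BJ)/def2-SVP in the gas phase on the methyl-bearing carbon at terminal nitrogen path, -30.2 kcal/mol, and that on the methyl-bearing carbon at substituted nitrogen path, -30.1 kcal/mol, are about the same.

And the transition states, seen as a whole? The two paths are about the same in the mean share of their change in bond order that the two forming bonds have made and the synchronicity, all at the transition state. What you can still do is take the two saddle points one at a time and look at their pairs of new bonds. N8-C1 at the transition state of the methyl-bearing carbon at substituted nitrogen path, 2.26 Å, is longer than N9-C4, 2.06 Å. N9-C1 at the transition state of the methyl-bearing carbon at terminal nitrogen path, 2.17 Å, is longer than N8-C4, 2.09 Å.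

A second pair of barriers remains, from the method that built the geometries. The barrier in electronic energy above the separated molecules at B3LYP-D3(BJ)/def2-SVP in the gas phase on the methyl-bearing carbon at substituted nitrogen path, 8.6 kcal/mol, is lower than that on the methyl-bearing carbon at terminal nitrogen path, 11.8 kcal/mol.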